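`C/[N:1]=[C:5](O)/[C:6](C)=[CH:12]/O>>C[N:1]1[C:5](O)=[C:6](C)[C@@H:12]1O` is the first reaction and `N[C@@H:4]1[O:2][C:10](=O)[CH2:11]1>>N[CH:4]=[O:2].O=[C:10]=[CH2:11]` is the second reaction. I read both the way I read any scheme a colleague hands me: what is the starting material, what hangs on it, and which bonds are different at the end.

What goes into the first reaction is `C/[N:1]=[C:5](O)/[C:6](C)=[CH:12]/O`, an open chain with four atoms that matter: N1, C5, C6 and C12, joined in that order. N1 carries a methyl group and is drawn with a double bond to C5. C5 bears a hydroxyl group. C6 bears a methyl group and is drawn with a double bond to C12. C12 is the end of the chain, with one hydrogen and a hydroxyl group of its own. So the chain has two double bonds with a single bond between them, a nitrogen at one end and a carbon at the other.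

The product is `C[N:1]1[C:5](O)=[C:6](C)[C@@H:12]1O`. The two ends of the chain have met: C12-N1 forms, and that is the one new bond. The other three bonds of the chain change their order. C5-N1 drops to a single bond, C5-C6 rises to a double bond, and C6-C12 drops to a single bond. What is there at the end that was not there at the start is a ring of four members, one nitrogen and three carbons, with one double bond inside it. C12 now has four different neighbours and is drawn as a stereocentre. Nothing leaves the molecule: both methyl groups and both hydroxyl groups stay on the atoms that held them. At the saddle point the reacting atoms form a ring of four atoms. How high is the climb to that point?

The level is ωB97M-V/def2-TZVP on geometries from B3LYP-D3(BJ)/def2-SVP in the gas phase throughout; each barrier is counted from the minimum at the reactant end of the path. The frequencies at B3LYP-D3(BJ)/def2-SVP give the zero-point and thermal terms; the temperature is 298.15 K. The first reaction's barrier in kcal/mol: electronic energy 39.2; with zero-point energy 38.4; enthalpy 37.9; free energy (harmonic, 1 atm) 39.1; free energy (low modes after Grimme, 1 M) 38.8.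

Into the second reaction goes `N[C@@H:4]1[O:2][C:10](=O)[CH2:11]1`. Here the ring of four members is there from the start: O2, C4, C11 and C10, one oxygen and three carbons. C10 is a carbonyl carbon, with its other oxygen outside the ring, so the ring is a cyclic ester. C4 stands between O2 and C11 and bears an amino group and one hydrogen; it is drawn as a stereocentre. C11 is a methylene group.

Two ring bonds that share no atom go: C4-C11 breaks and C10-O2 breaks. The two ring bonds that stay change their order: C4-O2 rises to a double bond and C11-C10 rises to a double bond. The ring ends as `N[CH:4]=[O:2]`, which is formamide, and `O=[C:10]=[CH2:11]`, which is ketene. C4 and O2 go off with the amino group; C10 and C11 keep the old carbonyl oxygen. The stereocentre at C4 is gone. New at the end are a carbonyl group on C4 and a carbon-carbon double bond next to the carbonyl of C10. Here too the reacting atoms form a ring of four atoms at the saddle point. What does the calculation ask for here?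

The barrier of the second reaction, kind by kind, in kcal/mol: 43.3 (electronic energy), 40.8 (with zero-point energy), 41.0 (enthalpy), 40.6 (free energy, harmonic, 1 atm), 40.5 (free energy, low modes after Grimme, 1 M).

Set side by side, the drawings have something in common. In each, four labelled atoms change their bonding, one of them a heteroatom and three of them carbons, and four bonds are touched. The differences are plain too. The first reaction closes a ring, the second reaction opens one. The heteroatom is nitrogen in the first reaction, oxygen in the second reaction. The first reaction has one bond that forms and none that breaks; the second reaction has two that break and none that forms. The substituents differ: two hydroxyl groups and two methyl groups there, an amino group and a carbonyl oxygen here. A stereocentre appears in the first reaction and disappears in the second reaction.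

Counting molecules and hydrogens, the second reaction turns one molecule into two, the first reaction one into one; in neither is a hydrogen among the atoms whose bonds form or break. How does the zero-point energy treat the two barriers? In the calculation, zero-point energy shifts the second reaction's barrier by -2.5 kcal/mol and the first reaction's by -0.8 kcal/mol; 1.7 kcal/mol lies between the two steps, and the lower one is the second reaction's. And the step from enthalpy onward? Going from enthalpy to free energy (harmonic, 1 atm) moves the first reaction's barrier by +1.2 kcal/mol and the second reaction's by -0.4 kcal/mol: the first reaction's step is the higher by 1.6 kcal/mol. Where do these zero-point steps stand among other computed reactions of the same sort? For the ring closure, -0.8 kcal/mol is the first reaction's zero-point step; the 5,363 computed reactions in which one molecule stays one have a median of -2.2 kcal/mol, with the first tenth at -3.9 kcal/mol and the last at -0.9 kcal/mol: it lies above the last. For the ring opening, the second reaction's zero-point step, -2.5 kcal/mol, lies between the first and the last tenth of the 1,588 computed reactions in which one molecule ends as more: median -4.2 kcal/mol, first and last tenth -6.1 kcal/mol and -2.3 kcal/mol. Moving the standard state from 1 atm to 1 M leaves both free-energy barriers as they are: in each reaction one species goes in and one saddle point comes out. Where does that leave the two barriers relative to one another? The calculation finds that in electronic energy the second reaction's barrier is the higher by 4.1 kcal/mol, in free energy (low modes after Grimme, 1 M) by 1.7 kcal/mol: the gap has shrunk by 2.4 kcal/mol. Is that ordering of the zero-point steps a common one? As in 66 of 100 pairs of this kind, the reaction whose molecule ends as more has the lower zero-point step.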